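Let's begin with what the forecaster had on its desk, and what it lacked. It could see the structures, the bonds that change, the level and the medium, and it knew what was being asked. It saw no number of the calculation: no energy, no length, no bond order. Put yourself in the same seat. The reaction as drawn is `C/[N:9]=[CH:7]\[C:8](O)=[CH2:6].[H][H]>>C[NH:9]/[CH:7]=[C:8](/O)[CH3:6]`. Two molecules meet: partner A is `[H][H]`, which bears Ha and Hb, and partner B is `[CH2:6]=[C:8](O)/[CH:7]=[N:9]\C`, which bears C6, C7, C8 and N9.

What do you find in partner B? Read it along the chain. A methyl group stands on N9, N9 is double-bonded to C7, C7 is joined by a single bond to C8, and C8 carries a hydroxyl group and is double-bonded to the methylene end C6. What has to happen? C6-Ha forms at one end of the chain, N9-Hb forms at the other, and Hb-Ha breaks. N9-C7 drops to a single bond, C6-C8 drops to a single bond, and C8-C7 rises to a double bond. The hydroxyl group stays on C8, the methyl group stays on N9, and C6 ends up as a second methyl group.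

Now follow the forecaster. It pictured a transition state with a ring of six atoms: N9, C7, C8, C6, Ha and Hb. The forecaster reasoned that breaking the strong Hb-Ha bond with little polar help would be costly. It thought that N9 would readily accept a proton-like hydrogen. It also thought that the hydroxyl group on C8 would push electron density toward C6. It judged that these two effects would ease the barrier somewhat compared with a pure hydrocarbon diene.

And the position of the transition state? The forecaster expected a clearly exothermic step. It reasoned that this would pull the transition state toward the reactant side. It also reasoned that Hb-Ha would have to stretch substantially before the new bonds could engage. It concluded that the transition state would be central. It guessed a barrier height and a length for each of C6-Ha and Hb-Ha.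

Now open the calculation, and start with the bond that must break. The optimised structures have Hb-Ha at 0.77 Å at the reactant end of the path and Hb-Ha at 0.93 Å at the transition state. The forecast of 1.05 Å for Hb-Ha is 0.12 Å longer than the calculated value.

Move to the carbon side. The computed structures there have C6-Ha at 1.10 Å at the product end of the path and C6-Ha at 1.64 Å at the transition state. The forecast of 1.55 Å for C6-Ha is 0.09 Å shorter than the calculated value and counts as a hit. For the new bond to nitrogen you have N9-Hb at 1.53 Å and N9-Hb at 1.01 Å at the product end of the path.

How far has each bond come? For that question you need one definition: by bond order is meant the Wiberg bond order in the IAO basis, by charge the IAO charge, at B3LYP-D3(BJ)/def2-SVP. At the saddle point you read C6-Ha with a bond order of 0.34 at the transition state, N9-Hb with a bond order of 0.32 and Hb-Ha with a bond order of 0.57. In the chain of partner B the calculation has N9-C7 with a bond order of 1.48, C8-C7 with a bond order of 1.35 and C6-C8 with a bond order of 1.40. At the transition state, C6-Ha and N9-Hb are about equally far along. As a share of the whole change, C6-Ha has made 35% of its change in bond order at the transition state, N9-Hb has made 34% of its change in bond order, and Hb-Ha has made 41% of its change in bond order. On average the three forming and breaking bonds stand at 37% of their change in bond order.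

So what does the transition state look like? The blind forecast that the transition state would be central does not hold: this is an early transition state.

Is there a stop along the way? Along the path the bonds change in one stage, and along the path C6-Ha and N9-Hb change together. The saddle point carries a single imaginary frequency of 1211i cm-1. C6-Ha makes up 37% of the stretching of the three forming and breaking bonds in the imaginary mode, N9-Hb makes up 40% of the stretching of the three forming and breaking bonds in the imaginary mode, and Hb-Ha makes up 23% of the stretching of the three forming and breaking bonds in the imaginary mode.

That leaves the question of cost, and you need the convention for it: energies are given in electronic energy at ωB97M-V/def2-TZVP//B3LYP-D3(BJ)/def2-SVP in the gas phase, unless something else is named, and a barrier is counted from the separated molecules. What does it take to bring each molecule into its shape at the saddle point? The electronic distortion energy of partner B at B3LYP-D3(BJ)/def2-SVP in the gas phase, 37.6 kcal/mol, is larger than that of partner A, 8.2 kcal/mol. Next comes an electronic interaction energy of -7.2 kcal/mol between the two distorted partners at the transition state at B3LYP-D3(BJ)/def2-SVP in the gas phase.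

How high is the barrier, then? The barrier in electronic energy above the separated molecules in the gas phase, always with the saddle point and the minima on both sides as optimised at B3LYP-D3(BJ)/def2-SVP, comes to 38.7 kcal/mol at B3LYP-D3(BJ)/def2-SVP, 45.4 kcal/mol at M06-2X/def2-TZVP and 44.6 kcal/mol at ωB97M-V/def2-TZVP. The blind forecast of 38.0 kcal/mol for the barrier in electronic energy above the separated molecules at ωB97M-V/def2-TZVP//B3LYP-D3(BJ)/def2-SVP in the gas phase lies 6.6 kcal/mol under the calculated value.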